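A: The forecaster saw the structures, the bonds that change, the level and the medium. It saw no number of the calculation: no energy, no distance, no bond order. The step as drawn is `C#C[C@H:2]1[N:9]([CH3:8])[CH2:5]1>>C#C[C@H:2]([N:9]=[CH2:5])[CH3:8]`.

B: What does the drawing show?

A: The reactant holds a ring of three atoms: C2, C5 and N9. N9 carries the methyl carbon C8, and C2 carries the ethynyl group and a hydrogen. In the product the ring is gone. C2 now carries C8, the ethynyl group and the hydrogen, and it is joined to N9, which has a double bond to the methylene end C5.

B: Which bonds change?

A: The ring bond C5-C2 breaks, C8-N9 breaks, and the new bond C8-C2 forms. N9-C5 rises to a double bond. The methyl group moves from nitrogen to carbon in the same step.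

B: What height did the forecaster arrive at, and by what reasoning?

A: The forecaster reasoned that a methyl shift from nitrogen to carbon is a costly move. It argued that the receiving carbon offers neither a lone pair nor an empty orbital. It pictured the methyl group passing through a bridged arrangement with no electronic handle for support. The forecaster thought the ethynyl group and the nitrogen lone pair would give some help, and it judged neither strong enough to make the climb cheap.

B: And the geometry at the top of that climb?

A: The forecaster expected the ring bond C5-C2 to be stretched past a normal single bond. It expected C8-N9 to be clearly broken as well. It pictured both breaking bonds and the new bond part way through their change. The forecaster concluded that the transition state should be central.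

B: Then to the calculation. How do the two ends of the path compare?

A: Energies are given in electronic energy at ωB97M-V/def2-TZVP//B3LYP-D3(BJ)/def2-SVP in the gas phase, unless something else is named, and a barrier is counted from the minimum at the reactant end of the path. The calculation arrives at a -13.1 kcal/mol reaction energy in electronic energy between the minima at the two ends of the path at ωB97M-V/def2-TZVP//B3LYP-D3(BJ)/def2-SVP in the gas phase.

B: And the climb?

A: The computed path has a barrier of 91.5 kcal/mol in electronic energy above the minimum at the reactant end of the path at ωB97M-V/def2-TZVP//B3LYP-D3(BJ)/def2-SVP in the gas phase. The blind forecast of 68.0 kcal/mol for the barrier in electronic energy above the minimum at the reactant end of the path at ωB97M-V/def2-TZVP//B3LYP-D3(BJ)/def2-SVP in the gas phase came out 23.5 kcal/mol too low.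

B: Now the ring bond. What happens to its length?

A: In the calculation the path opens with a C5-C2 distance of 1.50 Å at the reactant end of the path and passes through a C5-C2 distance of 1.52 Å at the transition state. The forecast of 2.25 Å for C5-C2 came out 0.73 Å too long.

B: The bond from nitrogen to the methyl carbon?

A: Here the path opens with a C8-N9 distance of 1.45 Å at the reactant end of the path and passes through a C8-N9 distance of 1.95 Å at the transition state. The forecast of 2.05 Å for C8-N9 came out 0.10 Å too long, which counts as a hit.

B: And the bond that forms?

A: The transition state holds a C8-C2 distance of 1.87 Å, and the path closes with a C8-C2 distance of 1.54 Å at the product end of the path. Set side by side, C5-C2 at the transition state, 1.52 Å, is shorter than C8-C2, 1.87 Å.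

B: What motion runs through that structure?

A: The transition state has a single imaginary frequency of 705i cm-1. Of the stretching of the three forming and breaking bonds in the imaginary mode, C8-C2 makes up 52%. Of the stretching of the three forming and breaking bonds in the imaginary mode, C8-N9 makes up 38%. Of the stretching of the three forming and breaking bonds in the imaginary mode, C5-C2 makes up 10%.

B: What of charges and bond orders?

A: The bond orders are of Wiberg's kind, in the IAO basis and the charges are IAO charges, at B3LYP-D3(BJ)/def2-SVP. For the nitrogen the path opens with -0.25 e on N9 at the reactant end of the path and passes through -0.39 e on N9 at the transition state. For the methylene end it opens with -0.15 e on C5 at the reactant end of the path and passes through -0.11 e on C5 at the transition state.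

B: How far has each bond come?

A: The transition state holds a bond order of 0.53 for C8-C2, a bond order of 0.87 for C5-C2 and a bond order of 0.41 for C8-N9. Beside them stands a bond order of 1.14 for N9-C5. C8-C2 stands at 53% of its change in bond order, and C8-N9 stands at 60% of its change in bond order. C5-C2 stands at 8% of its change in bond order.

B: How do the bonds rank at that point?

A: At the transition state, C5-C2 is less advanced than C8-C2, and at the transition state, C5-C2 is less advanced than C8-N9.

B: And along the whole path?

A: Along the path C5-C2 lags behind C8-C2, and along the path C5-C2 lags behind C8-N9. Along the path the bonds change in one stage.

B: Over all three bonds, where does the structure stand?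

A: On average the three forming and breaking bonds stand at 41% of their change in bond order at the transition state. The blind forecast that the transition state would be central holds: the saddle point is central.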